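`C1CC(/[N:6]=[CH:7]/[C:4]2=[C:8]([CH3:5])CCC2)C1>>C1CC([NH:6]/[CH:7]=[C:4]2/CCC[C:8]2=[CH2:5])C1`

`N#Cc1cccc(/[N:6]=[CH:7]/[C:4]2=[C:8]([CH3:5])CCC2)c1>>N#Cc1cccc([NH:6]/[CH:7]=[C:4]2/CCC[C:8]2=[CH2:5])c1`

Read from left to right, both reactions drawn here are of one class: each is a [1,5] sigmatropic shift of hydrogen from a methyl group, cis to the imine carbon and facing the lone pair of nitrogen, to the nitrogen of a 1-azadiene, giving a dienamine.

What stays the same in both: the whole reacting core. Each reactant has a cyclopentene ring, five ring atoms, with its double bond between C4 and C8. The methyl carbon C5 sits on C8 and carries H5, the hydrogen that moves. C4 carries C7, and C7 is double-bonded to N6. So the chain to keep in mind runs C5, C8, C4, C7, N6, with H5 starting at one end and finishing at the other.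

In both reactions H5-C5 breaks and H5-N6 forms. Along the chain, C5-C8 rises to a double bond, C8-C4 drops to a single bond, C4-C7 rises to a double bond, and C7-N6 drops to a single bond.

The one thing changed is the group on N6, an atom that gains a bond, so the change sits directly on a reacting atom. In the cyclobutyl member, N6 is bonded to a carbon of a saturated four-membered ring. In the 3-cyanophenyl member, N6 is bonded directly to a benzene ring, and the cyano group stands further off, on the ring carbon meta to that attachment.

In each product, ring atoms C8 and C4 both carry an exocyclic double bond, C8 to the terminal methylene carbon C5 and C4 to C7. N6 is an amine nitrogen bonded to the former H5, C7 and the varied group.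

Both members' barriers are counted from the reactant at its lowest located minimum; one set of geometries, from B3LYP-D3(BJ)/def2-SVP, serves both levels; a gap is called only where it is larger than 1.0 kcal/mol; all barriers here are electronic energies in the gas phase.

The cyclobutyl member comes to a barrier of 30.7 kcal/mol at B3LYP/def2-SVP, the 3-cyanophenyl member to one of 29.5 kcal/mol; the 3-cyanophenyl member's is the lower by 1.2 kcal/mol.

The barriers at B3LYP-D3(BJ)/def2-SVP are 29.4 kcal/mol for the cyclobutyl member and 28.4 kcal/mol for the 3-cyanophenyl member: the two lie 1.0 kcal/mol apart, too close to call.

The change from B3LYP/def2-SVP to B3LYP-D3(BJ)/def2-SVP moves the cyclobutyl member's barrier by -1.3 kcal/mol and the 3-cyanophenyl member's by -1.1 kcal/mol; the 3-cyanophenyl member's barrier less the cyclobutyl member's makes a gap of -1.2 kcal/mol before the change and of -1.0 kcal/mol after, a move of 0.2 kcal/mol.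

Among 163 counted pairs that 135 reactions of the class form, a barrier's move has a median size of 0.6 kcal/mol, a gap's move one of 0.2 kcal/mol, and eight of ten gaps move by no more than 0.5 kcal/mol; of the 98 pairs with a called gap at B3LYP/def2-SVP the order is the same at B3LYP-D3(BJ)/def2-SVP for 89, the other way round for none and too close to call for 9; this pair is among those counted.

Should a further pair of this class come up, what the gap is at B3LYP/def2-SVP serves as the estimate at B3LYP-D3(BJ)/def2-SVP, and eight of ten stay within 0.5 kcal/mol of that; the barriers themselves move at least twice as far: 0.6 kcal/mol in the median against 0.2 kcal/mol; how true either level is lies outside these numbers.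

This pair's gap moves by 0.2 kcal/mol, within the allowance of 0.5 kcal/mol; the order of the two is called at B3LYP/def2-SVP and too close to call at B3LYP-D3(BJ)/def2-SVP.

How often such an estimate holds was counted on some computed cases of the class; for further cases it may hold less often.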